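How high is the barrier of this step, and how does that number depend on where the count starts and on the method used?

The reaction as drawn is `Fc1cc(F)cc([C:4]#[N+:5][S-:7])c1.C[C:8]#[C:2]Br>>C[c:8]1[s:7][n:5][c:4](-c2cc(F)cc(F)c2)[c:2]1Br`. C4 carries a phenyl ring with two fluorine atoms and is joined to N5 by a triple bond. N5 stands between C4 and S7, with a formal positive charge on N5 and a formal negative charge on S7. In the second molecule, C2 carries the bromine, C8 carries the methyl group, and a triple bond joins these two carbons.

As drawn, from left to right, this step is a 1,3-dipolar cycloaddition of a nitrile sulfide to an alkyne.

Two bonds form, C4-C2 and S7-C8. The product holds a five-membered ring of sulfur, nitrogen and three carbon atoms, with the aryl group on C4, the bromine on C2 and the methyl group on C8.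

From the structures the forecaster judged the dipole to be a high-energy, reactive species with a weak nitrogen-sulfur bond. It reasoned that the fluorinated aryl group and the bromine-bearing alkyne would make a mild match with no strong push. The bromine on C2 and the methyl on C8 were expected to push the barrier up somewhat. The forecaster expected a very exothermic step because two pi bonds would give way to two new sigma bonds. It also expected the new ring and the loss of the dipole to drive the step further down.

For the energies, what follows is electronic energy at ωB97M-V/def2-TZVP on geometries from B3LYP-D3(BJ)/def2-SVP in the gas phase wherever nothing else is named, with each barrier counted from the separated molecules. The calculation arrives at a barrier in electronic energy above the separated molecules at ωB97M-V/def2-TZVP//B3LYP-D3(BJ)/def2-SVP in the gas phase that comes to 12.1 kcal/mol.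

The blind forecast of 14.0 kcal/mol for the barrier in electronic energy above the separated molecules at ωB97M-V/def2-TZVP//B3LYP-D3(BJ)/def2-SVP in the gas phase lies 1.9 kcal/mol over the calculated value and counts as a hit.

The minimum at the reactant end of the path offers a second starting point. That zero yields a barrier in electronic energy above the complex of the two partners at ωB97M-V/def2-TZVP//B3LYP-D3(BJ)/def2-SVP in the gas phase that comes to 18.5 kcal/mol.

Counted from the complex of the two partners the barrier in electronic energy at B3LYP-D3(BJ)/def2-SVP in the gas phase is 8.0 kcal/mol higher than counted from the separated molecules. Keep basis-set superposition in mind: with a double-zeta basis, partners that sit close use each other's basis functions, so the complex and the saddle point both come out a few kcal/mol too low relative to the separated molecules.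

The remaining question is the method, with the geometries kept fixed. The barrier in electronic energy above the separated molecules in the gas phase, always with the saddle point and the minima on both sides as optimised at B3LYP-D3(BJ)/def2-SVP, comes to 8.9 kcal/mol at B3LYP-D3(BJ)/def2-SVP, 14.9 kcal/mol at M06-2X/def2-TZVP, 9.1 kcal/mol at PBE0-D3(BJ)/def2-SVP, 10.8 kcal/mol at PBE0-D3(BJ)/def2-TZVP and 12.1 kcal/mol at ωB97M-V/def2-TZVP.

Taking the shifts in turn, set against B3LYP-D3(BJ)/def2-SVP, PBE0-D3(BJ)/def2-SVP//B3LYP-D3(BJ)/def2-SVP moves the barrier, counted from the separated molecules, by 0.2 kcal/mol, which counts as about the same, both in electronic energy in the gas phase. Next, set against B3LYP-D3(BJ)/def2-SVP, PBE0-D3(BJ)/def2-TZVP//B3LYP-D3(BJ)/def2-SVP raises the barrier, counted from the separated molecules, by 1.9 kcal/mol, both in electronic energy in the gas phase. Finally, set against B3LYP-D3(BJ)/def2-SVP, M06-2X/def2-TZVP//B3LYP-D3(BJ)/def2-SVP raises the barrier, counted from the separated molecules, by 6.0 kcal/mol, both in electronic energy in the gas phase.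

What remains is where the step leads. The path ends with a -84.6 kcal/mol reaction energy in electronic energy between the minima at the two ends of the path at ωB97M-V/def2-TZVP//B3LYP-D3(BJ)/def2-SVP in the gas phase. The geometry's own method gives a -74.9 kcal/mol reaction energy in electronic energy between the minima at the two ends of the path at B3LYP-D3(BJ)/def2-SVP in the gas phase. The two sides as free molecules show a -91.0 kcal/mol reaction energy in electronic energy between the separate, relaxed molecules of the two sides at ωB97M-V/def2-TZVP//B3LYP-D3(BJ)/def2-SVP in the gas phase.

The blind forecast of -66.0 kcal/mol for the reaction energy in electronic energy between the separate, relaxed molecules of the two sides at ωB97M-V/def2-TZVP//B3LYP-D3(BJ)/def2-SVP in the gas phase lies 25.0 kcal/mol over the calculated value.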